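`Cl/[CH:9]=[CH:5]/[CH:3]=[CH2:4].C1CC1[CH:7]=[O:8]>>Cl[C@H:9]1[CH:5]=[CH:3][CH2:4][C@H:7](C2CC2)[O:8]1`

`Cl/[CH:9]=[CH:5]/[CH:3]=[CH2:4].CC(C)[CH:7]=[O:8]>>CC(C)[C@H:7]1[CH2:4][CH:3]=[CH:5][C@H:9](Cl)[O:8]1`

The two reactions shown share their class: either one, taken from left to right as drawn, is a hetero-Diels-Alder reaction of a diene with a heterodienophile.

One change separates the two drawings: the cyclopropyl member has a cyclopropyl group on C7 where the isopropyl member has an isopropyl group. Left-hand side, both members: two molecules. One is the chlorinated diene, a four-carbon chain running C9, C5, C3, C4, with chlorine on C9 and double bonds at C5-C9 and C4-C3. The other is an aldehyde, with C7 double-bonded to O8 and carrying the varied group. Right-hand side: one molecule, a six-membered ring of O8, C9, C5, C3, C4 and C7, with configuration drawn at C7 and C9. Now the bookkeeping, once for both. New on the right: C4-C7 and C9-O8, the two bonds that close the ring. Gone: three double bonds. C7-O8 drops to a single bond, C4-C3 drops to a single bond, and C5-C9 drops to a single bond. C3-C5 rises to a double bond, the one double bond in the ring. Where the group sits: directly on C7 on both sides, so on an atom whose bonds change. On the left that's the carbonyl carbon; on the right it's the ring carbon bonded to O8 and C4.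

The same structures, those optimised in the gas phase, are used in both media; both reaction energies are defined alike: the difference between the separate, relaxed molecules of the two sides, with the left-hand side subtracted; lower means further towards the negative; at 1.0 kcal/mol or less apart, two reaction energies are too close to call; what is compared throughout is the electronic reaction energy at B3LYP-D3(BJ)/def2-SVP.

In the gas phase the reaction energy of the cyclopropyl member is -29.3 kcal/mol and that of the isopropyl member -32.0 kcal/mol: a difference of 2.7 kcal/mol, and the isopropyl member lies lower.

The cyclopropyl member's reaction energy in a conductor-like polarizable continuum model of toluene amounts to -28.1 kcal/mol, the isopropyl member's to -30.9 kcal/mol; the difference comes to 2.8 kcal/mol, and the lower value belongs to the isopropyl member.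

Run the isopropyl member's reaction forwards and the cyclopropyl member's backwards, on paper: the energy of that exchange is the isopropyl member's reaction energy less the cyclopropyl member's.

As the medium changes, the cyclopropyl member's reaction energy shifts by +1.2 kcal/mol, the isopropyl member's by +1.1 kcal/mol; with its sign, the difference is -2.7 kcal/mol before and -2.8 kcal/mol after the change, 0.1 kcal/mol apart.

For this class the count runs over 479 pairs, which draw on 470 reactions: 0.3 kcal/mol is the median size of a difference's change, 1.1 kcal/mol that of a reaction energy's shift; in eight pairs out of ten the change is 0.7 kcal/mol or less; of 337 pairs with a lower member in the gas phase, that member is still the lower in the conductor-like model of toluene in 324, the other one in none, and the call is too close in 13; that count includes this pair.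

For a pair of the class that was not counted, take the difference as it stands in the gas phase and use that value in the conductor-like model of toluene: eight pairs out of ten stay within 0.7 kcal/mol; the lower member stays the lower in 324 of 337 pairs that can be ranked; the 0.3 kcal/mol of a difference compares with 1.1 kcal/mol for a reaction energy on its own: at least double; agreement between the two settings is counted; the accuracy of the continuum model is a separate matter.

This pair's own difference changes by 0.1 kcal/mol between the two settings, within the rule's 0.7 kcal/mol; in the gas phase as in the conductor-like model of toluene, the lower reaction energy belongs to the isopropyl member.

How often such an estimate holds was counted on some computed cases of the class; for further cases it may hold less often.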